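The reactant `C[SiH2:5][CH2:8][C@@H:7](C1CC1)[F:6]` has a methyl group and two hydrogens on Si5, and Si5 is bonded to the methylene carbon C8. Next to C8 stands C7, which bears F6, one hydrogen and a cyclopropyl group. The step as drawn is `C[SiH2:5][CH2:8][C@@H:7](C1CC1)[F:6]>>C[SiH2:5][F:6].C1CC1[CH:7]=[CH2:8]`.

As drawn, from left to right, this step is a four-centre beta-elimination of a 2-substituted ethylsilane. Si5-F6 forms, Si5-C8 breaks and C7-F6 breaks, and C8-C7 rises to a double bond. The products as drawn are `C[SiH2]F`, which holds the silicon and the fluorine, and `C=CC1CC1`, which holds the new alkene. The cyclopropyl ring has three carbons and stays intact in the drawing.

From these structures one would expect a single cyclic transition state. The forecaster reasoned that a concerted route would separate no charges, and it judged that this route would be cheaper than a free carbocation followed by capture of fluoride. Silicon should accept fluorine readily and should stabilise positive character on the carbon beta to it. The cyclopropyl group should stabilise positive charge developing at C7 and should help C7-F6 stretch early. The forecaster expected C7-F6 to lengthen first, and it expected Si5-C8 to let go only then. F6 should swing toward Si5 during that lengthening, and Si5 should become five-coordinate for a moment. The forecaster reasoned that the bonds gained would outweigh the bonds lost, and it concluded that the step would release energy. It reasoned that this release and the ease of fluorine bridging would place the transition state near the middle. The forecaster judged that the barrier would reflect the cost of breaking a carbon-fluorine bond in a four-centre process, and that silicon would make this cost less than in an elimination without silicon.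

Unless the sentence names something else, read every energy as electronic energy at B3LYP-D3(BJ)/def2-SVP in the gas phase and every barrier as measured from the minimum at the reactant end of the path. Bond orders are Wiberg bond orders in the IAO basis. The atoms to watch at the start of the stretch are Si5, C7 and F6. At 1% of the stretch of the path in which the bonds change, the electronic energy at B3LYP-D3(BJ)/def2-SVP in the gas phase is 6.9 kcal/mol above the minimum at the reactant end of the path, with Si5-F6 at 2.45 Å (bond order 0.07), Si5-C8 at 1.91 Å (0.87), C7-F6 at 1.43 Å (0.81).

Where does the transition state lie? The transition state comes at 49% of the stretch of the path in which the bonds change. The blind forecast that the transition state would be central holds: the three forming and breaking bonds have made 52% of their change in bond order at the transition state, on average: by that measure (under 40% early, over 60% late) it is central; where it lies on the way, in per cent of the stretch, is another measure.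

How high is the climb to it? The calculation returns a barrier that comes to 30.4 kcal/mol in electronic energy above the minimum at the reactant end of the path at ωB97M-V/def2-TZVP//B3LYP-D3(BJ)/def2-SVP in the gas phase. Beside it stands a barrier that comes to 32.4 kcal/mol in electronic energy above the minimum at the reactant end of the path at B3LYP-D3(BJ)/def2-SVP in the gas phase. The blind forecast of 33.0 kcal/mol for the barrier in electronic energy above the minimum at the reactant end of the path at B3LYP-D3(BJ)/def2-SVP in the gas phase was 0.6 kcal/mol too high, which counts as a hit.

Do C7-F6 and Si5-C8 change together or one after the other? The blind forecast that C7-F6 would change before Si5-C8 along the path holds: along the path C7-F6 changes before Si5-C8. C7-F6 has made half of its change by 41% of the stretch of the path in which the bonds change, and Si5-C8 has made half of its change by 57% of that stretch. C7-F6 is further along than Si5-C8 at the transition state.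

How many stages does the path have? The blind forecast that the path would run in one stage holds: the path has a single stage.

Beyond the transition state, Si5-F6 and Si5-C8 are the bonds to read. At 76% of the stretch of the path in which the bonds change, the electronic energy at B3LYP-D3(BJ)/def2-SVP in the gas phase is 22.0 kcal/mol above the minimum at the reactant end of the path, with Si5-F6 at 1.71 Å (bond order 0.57), Si5-C8 at 2.41 Å (0.24), C7-F6 at 2.28 Å (0.04). From the point at 76% of that stretch the energy has 38.2 kcal/mol yet to fall to the minimum at the product end of the path. The step carries a reaction energy that comes to -16.2 kcal/mol in electronic energy between the minima at the two ends of the path at B3LYP-D3(BJ)/def2-SVP in the gas phase.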